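`C[CH:7]=[O:1].C/[CH:3]=[C:2](\C)N`

The four bonds at stake, C2-C7, C3-O1, C2-C3 and C7-O1, are read from the reaction `C[CH:7]=[O:1].C/[CH:3]=[C:2](\C)N>>C[C@H:7]1[O:1][C@@H:3](C)[C@:2]1(C)N`. This step is classed by the bonds that change in it: a carbon-carbon bond forms, a carbon-oxygen bond forms, a carbon-carbon double bond becomes a single bond and a carbon-oxygen double bond becomes a single bond; the other members are steps that start from two molecules, taken from a public data set and computed anew, that share this pattern. The class takes in which changing bonds share an atom and leaves out all else in a structure; in size the members go up to 10 non-hydrogen atoms. One partner is acetaldehyde, `C[CH:7]=[O:1]`, whose carbonyl carbon C7 bears a methyl group and a hydrogen and is doubly bonded to O1. The other is an enamine, `C/[CH:3]=[C:2](\C)N`, with a primary amino group and a methyl group on C2 and with a methyl group and a hydrogen on C3; the two methyl groups are drawn cis across the double bond. C2-C7 forms between the amino-bearing carbon of the enamine and the carbonyl carbon. C3-O1 forms between the remaining alkene carbon and the carbonyl oxygen. C2-C3 drops to a single bond, and C7-O1 drops to a single bond. At the saddle point the reacting atoms form a ring of four atoms. The product, `C[C@@H:3]1[O:1][C@H:7](C)[C@@:2]1(C)N`, is an oxetane in which O1 now links C3 and C7. C2 now bears the amino group and the methyl group beside its two ring bonds, and C3 and C7 are stereocentres, each with a methyl group and a hydrogen. Barriers from the separated molecules, in electronic energy, in the gas phase, on geometries optimised at B3LYP-D3(BJ)/def2-SVP. The barrier of this step: 56.9 kcal/mol at B3LYP-D3(BJ)/def2-SVP; 57.4 kcal/mol at ωB97M-V/def2-TZVP; the move, +0.5 kcal/mol. Over 193 steps of the class, computed alike, that change has a median of +1.0 kcal/mol; its middle eight tenths run from -0.5 kcal/mol to +3.1 kcal/mol: this step lies inside that span. Here the allowance outweighs the class's median move, +1.0 kcal/mol; for a next step of this class computed alike, add the class's median to its barrier at B3LYP-D3(BJ)/def2-SVP and allow 2.1 kcal/mol either way for the barrier at ωB97M-V/def2-TZVP: eight of ten or more of the counted steps lay inside. This step itself: 56.9 kcal/mol at B3LYP-D3(BJ)/def2-SVP against 57.4 kcal/mol at ωB97M-V/def2-TZVP, 0.5 kcal/mol apart; with the median added 57.9 kcal/mol, 0.5 kcal/mol apart: within the allowance. The 193 steps counted include this step.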